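`CC(=O)c1ccc([C:6]#[N+:2][CH-:4][C:8](C2CC2)=[O:9])cc1`

Which bonds have to be made and broken among C6, N2, C4, C8 and O9 in `CC(=O)c1ccc([C:6]#[N+:2][CH-:4][C:8](C2CC2)=[O:9])cc1>>CC(=O)c1ccc(-[c:6]2[n:2][cH:4][c:8](C3CC3)[o:9]2)cc1`?

As drawn, from left to right, this step is a ring closure of a C-acyl nitrile ylide to an oxazole.

One bond has to be made: C6-O9, between the nitrile carbon and the carbonyl oxygen of the same molecule. No bond has to be broken outright. C8-O9 drops to a single bond, and C4-C8 rises to a double bond. C6-N2 is a triple bond in the ylide and a double bond in the ring, once the product is written with localised bonds.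

What sits at these atoms in the reactant? The chain C6, N2, C4, C8, O9 is open, with C6 and O9 at its two ends. C6 bears a benzene ring, and that ring carries an acetyl group in the para position. N2 stands between C6 and C4 and has the formal positive charge. C4 has the formal negative charge and one hydrogen. C8 is the carbonyl carbon, and its remaining substituent is a cyclopropyl ring.

What is new in the product? A five-membered ring has closed through O9, and the two formal charges are gone. In this neutral oxazole, C6 lies between N2 and O9 and keeps its aryl group, while C8 stands next to O9 with the cyclopropyl ring and C4 stands next to N2 with its hydrogen.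

Gas phase, electronic energies, barriers from the reactant at its lowest located minimum; the geometries come from B3LYP-D3(BJ)/def2-SVP. The barrier of this step: 1.1 kcal/mol at B3LYP-D3(BJ)/def2-SVP; 1.4 kcal/mol at B3LYP-D3(BJ)/def2-TZVP; the move, +0.3 kcal/mol. In its class, 53 steps computed alike, the same change comes to +0.3 kcal/mol in the median and to between -0.2 kcal/mol and +0.7 kcal/mol in eight of ten: this step lies inside that span. Little comes from the class's median move, +0.3 kcal/mol, so look to the allowance; the B3LYP-D3(BJ)/def2-TZVP barrier of a next step computed alike is estimated from its B3LYP-D3(BJ)/def2-SVP barrier by adding the class's median, and 0.5 kcal/mol is the allowance: among the steps counted the allowance covered eight of ten or more. This step's own barriers, 1.1 kcal/mol at B3LYP-D3(BJ)/def2-SVP and 1.4 kcal/mol at B3LYP-D3(BJ)/def2-TZVP, differ by 0.3 kcal/mol; counting the median in, the sum is 1.4 kcal/mol, the distance 0.0 kcal/mol: within the allowance. The 53 steps counted do not include this step.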